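Which groups sit on the reacting atoms? In `C[Si](C)(C)[N:8]=[N+:6]=[N-:9].C[C:5]#[C:1]c1ccco1>>C[Si](C)(C)[n:8]1[n:6][n:9][c:5](C)[c:1]1-c1ccco1`, the azide nitrogen N8 carries a trimethylsilyl group and N9 is the free end of the azide chain. C1 bears a furan ring and C5 bears a methyl group. As drawn, from left to right, this step is a 1,3-dipolar cycloaddition of an azide to an alkyne.

Which bonds are new? Two bonds form as drawn, N8-C1 and N9-C5. The product ring holds five atoms: N8, N6, N9, C5 and C1.

How high should the climb be? The forecaster reasoned that an electron-neutral internal alkyne would add slowly. It expected the furan ring to stabilise partial charge at C1, while the methyl group on C5 should offer only a weak inductive effect. The forecaster thought the trimethylsilyl group would add some cost in the approach of N8 to C1. The forecaster judged that the azide would be neither strongly activated nor deactivated. It concluded that the barrier should lie somewhat above that of a simple alkyl azide with a terminal alkyne.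

What should the step release? The forecaster reasoned that two new sigma bonds to nitrogen would replace two pi bonds. It expected a strongly exothermic closure to a triazole ring, with the furan conjugation kept in the product.

How high is the saddle point? For what comes next, energies are given in electronic energy at ωB97M-V/def2-TZVP//B3LYP-D3(BJ)/def2-SVP in the gas phase and a barrier is counted from the separated molecules, unless something else is named. The calculation gives a 21.5 kcal/mol barrier in electronic energy above the separated molecules at ωB97M-V/def2-TZVP//B3LYP-D3(BJ)/def2-SVP in the gas phase. The blind forecast of 27.0 kcal/mol for the barrier in electronic energy above the separated molecules at ωB97M-V/def2-TZVP//B3LYP-D3(BJ)/def2-SVP in the gas phase proved 5.5 kcal/mol too high.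

What do the other kinds of energy say? With zero-point energy included, the saddle point has a 22.2 kcal/mol barrier in electronic energy with zero-point energy above the separated molecules at ωB97M-V/def2-TZVP//B3LYP-D3(BJ)/def2-SVP in the gas phase. Enthalpy brings a 21.8 kcal/mol barrier in enthalpy above the separated molecules at ωB97M-V/def2-TZVP//B3LYP-D3(BJ)/def2-SVP in the gas phase. Free energy is the next kind, and there the saddle point has a 36.0 kcal/mol barrier in free energy (harmonic, 1 atm) above the separated molecules at ωB97M-V/def2-TZVP//B3LYP-D3(BJ)/def2-SVP in the gas phase.

What of the softest vibrations? The treatment of low modes after Grimme gives each vibration an entropy between that of a harmonic oscillator and that of a free rotor, closer to the rotor the softer the vibration, while zero-point energy and enthalpy stay harmonic. That treatment yields a 36.4 kcal/mol barrier in free energy (low modes after Grimme, 1 atm) above the separated molecules at ωB97M-V/def2-TZVP//B3LYP-D3(BJ)/def2-SVP in the gas phase.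

Does the standard state matter? The harmonic treatment at the other standard state leaves a 34.1 kcal/mol barrier in free energy (harmonic, 1 M) above the separated molecules at ωB97M-V/def2-TZVP//B3LYP-D3(BJ)/def2-SVP in the gas phase. With low modes after Grimme, that standard state gives a 34.5 kcal/mol barrier in free energy (low modes after Grimme, 1 M) above the separated molecules at ωB97M-V/def2-TZVP//B3LYP-D3(BJ)/def2-SVP in the gas phase.

Where does the step lead? The path ends with a reaction energy of -60.2 kcal/mol in electronic energy between the minima at the two ends of the path at ωB97M-V/def2-TZVP//B3LYP-D3(BJ)/def2-SVP in the gas phase. The geometry method has a reaction energy of -57.7 kcal/mol in electronic energy between the minima at the two ends of the path at B3LYP-D3(BJ)/def2-SVP in the gas phase. The separate molecules give a reaction energy of -66.2 kcal/mol in electronic energy between the separate, relaxed molecules of the two sides at ωB97M-V/def2-TZVP//B3LYP-D3(BJ)/def2-SVP in the gas phase. The blind forecast of -55.0 kcal/mol for the reaction energy in electronic energy between the separate, relaxed molecules of the two sides at ωB97M-V/def2-TZVP//B3LYP-D3(BJ)/def2-SVP in the gas phase proved 11.2 kcal/mol too high.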